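In `C[CH:4]([C:3](=O)O)[NH:9][NH2:8]>>[H]/[N:8]=[NH+:9]/[CH-:4]C.O=[CH:3]O` the bond to make is C3-H8, and the bonds to break are C4-C3 and N8-H8. Sorted by what happens to the bonds, this step stands with steps that start from one molecule, from a public data set, recomputed at one level, in which likewise a carbon-hydrogen bond forms, a carbon-carbon bond breaks, a hydrogen-nitrogen bond breaks and a nitrogen-nitrogen single bond becomes a double bond. The class takes in which changing bonds share an atom and leaves out all else in a structure; in size the members go up to 10 non-hydrogen atoms. The reactant is one small molecule, a carboxylic acid with a hydrazine group on the carbon next to the acid carbon. C3 is the acid carbon and bears a carbonyl oxygen and a hydroxyl group. C4 carries C3, a methyl group, one hydrogen and N9. N9 carries one hydrogen and N8, and N8 ends the chain with two hydrogens, one of them H8. Between H8 and C3 lie N8, N9 and C4 in the drawn chain. Breaking C4-C3 takes the acid group away from the rest as one unit, and H8 leaves N8 for C3. Two molecules come out. One is formic acid, `O=[CH:3]O`, in which C3 now bears the former H8 beside its carbonyl oxygen and hydroxyl group. The other is `[H]/[N:8]=[NH+:9]/[CH-:4]C`, and what is new in it is a double bond between N8 and N9. There N8 bears one hydrogen, N9 bears one hydrogen and a formal positive charge, and C4 bears a formal negative charge beside its hydrogen and methyl group. The two barriers are taken from the minimum at the reactant end of the path; one level serves throughout, B3LYP-D3(BJ)/def2-SVP in the gas phase, for geometries and harmonic frequencies too; in this class one molecule passes through the saddle point. A barrier with zero-point energy is the electronic barrier plus the change in the energy that vibrations retain at absolute zero. This step's barrier: 55.4 kcal/mol in electronic energy, 50.6 kcal/mol with zero-point energy; the correction is -4.8 kcal/mol. Among 51 steps of this class the correction runs from -6.0 kcal/mol to -4.7 kcal/mol in four cases of five, with -5.3 kcal/mol as its median; the step told here lies inside that range. A margin of 0.7 kcal/mol around the electronic barrier less 5.3 kcal/mol took in at least four in five of these steps: keep it for a further step. For this step the median correction gives 50.1 kcal/mol, the computed barrier 50.6 kcal/mol: a gap of 0.5 kcal/mol, inside the margin. On the same geometries the more reliable ωB97M-V/def2-TZVP gives this step an electronic barrier of 62.7 kcal/mol.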